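Let me read the drawing: `[CH2:1]=[C:5](c1cccc2c1ccn2C)c1cc(nc2c1cccc2)C.C[CH:9]C>>c1cc2c(cccc2n1C)[C:5]([CH2:1][CH:9](C)C)c1c2ccccc2nc(c1)C`. C5 carries two ring systems: a quinoline ring with a methyl group, and an indole ring with a methyl group on its nitrogen. C1 is the methylene carbon, with two hydrogens and nothing else on it. C9 is the radical carbon of the isopropyl radical, and it carries two methyl groups and one hydrogen. In kind, the step is an addition of a carbon radical to the unsubstituted end of a vinyl arene.

Which carbon of the double bond does the radical meet? The drawing settles that: C1, the carbon with no ring on it. Now the bonds. C1-C9 forms. C1-C5 drops to a single bond. In the product, C5 is the radical carbon, with both ring systems on it, and C1 is a methylene group between C5 and C9.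

I have two questions on geometry. How far apart are C1 and C9 at the saddle point? How much has the double bond stretched there? I take the reactant as my reference, and it has C1-C5 of length 1.33 Å at the path's reactant end. The transition state shows C1-C5 of length 1.36 Å at the saddle point and C1-C9 measuring 2.36 Å at the saddle point. The product has C1-C9 measuring 1.55 Å at the end of the path and C1-C5 measuring 1.51 Å in the path's last minimum.

That settles the geometry. I move on to the energy.

The energies and structures stem from OrbMol v2, which is a neural network potential. For the energies, gas-phase electronic energy is meant, measured from the two partners' complex.

How high is the barrier for this addition? The calculation returns a barrier that comes to 4.9 kcal/mol. And where does the step come out? I write down a reaction energy that comes to -31.9 kcal/mol from one end of the path to the other. A single conformer and arrangement of the partners was followed, and a lower one may exist. The potential imitates ωB97M-V/def2-TZVPD.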